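Take the reaction `Fc1c(F)c(F)c([N:9]=[N+:4]=[N-:6])c(F)c1F.CCN(C)[C:2]#[N:1]>>CCN(C)[c:2]1[n:9](-c2c(F)c(F)c(F)c(F)c2F)[n:4][n:6][n:1]1` and ask which bonds have to be made and which broken. Two bonds are new, N9-C2 and N6-N1, and nothing is drawn as breaking. Where do you find them on the structures? N9 is the azide nitrogen that carries the pentafluorophenyl ring, N4 is the central nitrogen with the formal positive charge, and N6 is the end nitrogen with the formal negative charge. On the other partner, C2 carries the nitrogen with the ethyl and methyl groups, and C2-N1 is the triple bond of the cyano group. What do you get once both new bonds have closed? The drawn product holds a five-membered ring that runs through C2, N9, N4, N6 and N1, and N9-N4, N4-N6 and C2-N1 remain in it as ring bonds. The step drawn here, read from left to right, is a 1,3-dipolar cycloaddition of an organic azide to a cyano group.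

Between the two sides lies a saddle point, where the reacting atoms form a ring of five atoms. That saddle point and the minima on both sides were optimised at B3LYP-D3(BJ)/def2-SVP, the geometry's own level. Every other level you meet in this case is a single point on those structures. Now you can put the open questions. How large is the difference from level to level, and what sign does it carry? How high is the barrier at each level? And what becomes of the reaction energy? The setting, unless another is named: electronic energy, B3LYP-D3(BJ)/def2-SVP, the gas phase, with a barrier measured from the separated molecules.

We take the three other levels one at a time: B3LYP/6-31G(d), then PBE0-D3(BJ)/def2-SVP, then ωB97X-D/def2-SVP. What happens on the step to the first of them? Set against B3LYP-D3(BJ)/def2-SVP, B3LYP/6-31G(d)//B3LYP-D3(BJ)/def2-SVP raises the barrier, counted from the separated molecules, by 5.5 kcal/mol; both barriers are in electronic energy in the gas phase. And on the step to the second? Set against B3LYP-D3(BJ)/def2-SVP, PBE0-D3(BJ)/def2-SVP//B3LYP-D3(BJ)/def2-SVP moves the barrier, counted from the separated molecules, by 0.3 kcal/mol: the two values count as about the same; both barriers are in electronic energy in the gas phase. That leaves the third. Set against B3LYP-D3(BJ)/def2-SVP, ωB97X-D/def2-SVP//B3LYP-D3(BJ)/def2-SVP raises the barrier, counted from the separated molecules, by 3.8 kcal/mol; both barriers are in electronic energy in the gas phase.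

Those were differences, so what are the barriers themselves? You start from the geometry's own level and keep the same order. The calculation arrives at a 19.4 kcal/mol barrier in electronic energy above the separated molecules at B3LYP-D3(BJ)/def2-SVP in the gas phase. Next comes a 24.9 kcal/mol barrier in electronic energy above the separated molecules at B3LYP/6-31G(d)//B3LYP-D3(BJ)/def2-SVP in the gas phase. Then you read a 19.1 kcal/mol barrier in electronic energy above the separated molecules at PBE0-D3(BJ)/def2-SVP//B3LYP-D3(BJ)/def2-SVP in the gas phase. The list closes with a 23.2 kcal/mol barrier in electronic energy above the separated molecules at ωB97X-D/def2-SVP//B3LYP-D3(BJ)/def2-SVP in the gas phase.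

Now look at the two ends of the path, with two separate molecules on one side and one ring molecule on the other. How far apart do they lie? The calculation puts the step at a reaction energy that comes to -31.7 kcal/mol in electronic energy between the separate, relaxed molecules of the two sides at B3LYP-D3(BJ)/def2-SVP in the gas phase. Next stands a reaction energy that comes to -23.8 kcal/mol in electronic energy between the separate, relaxed molecules of the two sides at B3LYP/6-31G(d)//B3LYP-D3(BJ)/def2-SVP in the gas phase. The third entry is a reaction energy that comes to -40.4 kcal/mol in electronic energy between the separate, relaxed molecules of the two sides at PBE0-D3(BJ)/def2-SVP//B3LYP-D3(BJ)/def2-SVP in the gas phase. And you close the case with a reaction energy that comes to -39.0 kcal/mol in electronic energy between the separate, relaxed molecules of the two sides at ωB97X-D/def2-SVP//B3LYP-D3(BJ)/def2-SVP in the gas phase. Outside that comparison, for steps of this kind the more reliable ωB97M-V/def2-TZVP puts the reaction energy about 6 kcal/mol higher than ωB97X-D/def2-SVP does, which would make it about -33 kcal/mol for this step. ωB97M-V/def2-TZVP also gives this step a barrier of 24.9 kcal/mol.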